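Which bonds have to be made and broken in `CC(=O)[N-:1][N+:6](C)=[CH2:8].C=CC[CH:7]=[CH2:2]>>C=CC[C@H:7]1[CH2:8][N:6](C)[N:1](C(C)=O)[CH2:2]1`, and what is each molecule on the two sides?

The step drawn here, read from left to right, is a 1,3-dipolar cycloaddition of an azomethine imine to an alkene.

Two bonds form. C8-C7 forms between the methylene end of the dipole and the alkene carbon that carries the allyl group, and N1-C2 forms between the anionic nitrogen and the terminal methylene carbon of that alkene. No link between two atoms is lost outright as drawn: C8-N6 drops to a single bond, and C7-C2 drops to a single bond.

The first reactant is overall neutral and carries separated formal charges. N6 bears the positive charge and a methyl group, and it is double-bonded to C8, which has two hydrogens. N1, bonded to N6, bears the negative charge and an acetyl group. The second reactant is a five-carbon diene with a double bond at each end of its chain; C2 has two hydrogens, and C7 has one hydrogen beside the allyl group. On the right stands a single neutral molecule, a pyrazolidine, whose five-membered ring runs through N1, N6, C8, C7 and C2. Neither nitrogen has a formal charge there, and C7 is a stereocentre drawn with a defined configuration.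

The two levels differ in how the energy is computed, not in the structures: the geometries are those of B3LYP-D3(BJ)/def2-SVP; the comparison is of electronic energies in the gas phase; each reaction energy is taken between the separate, relaxed molecules of the two sides. This step's reaction energy reads -48.2 kcal/mol at B3LYP-D3(BJ)/def2-SVP and -40.0 kcal/mol at B3LYP-D3(BJ)/def2-TZVP; the shift is +8.2 kcal/mol. In this class, with 238 steps counted, the median shift is +8.8 kcal/mol and eight of ten fall between +8.0 kcal/mol and +10.1 kcal/mol; this step is among those counted and lies inside that span. With a further step of this class in hand, add 8.8 kcal/mol to the value at B3LYP-D3(BJ)/def2-SVP, and the result estimates that step's reaction energy at B3LYP-D3(BJ)/def2-TZVP, allowing 1.3 kcal/mol, that span's farthest reach from its median; that margin is on the change of level alone. For this step the rule yields -48.2 kcal/mol plus 8.8 kcal/mol, that is -39.4 kcal/mol; the calculation at B3LYP-D3(BJ)/def2-TZVP has -40.0 kcal/mol, 0.6 kcal/mol away, inside the margin.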